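`[F:5][C:8][F:4].CC(C)(CC#N)[C:3]#[CH:7]>>CC(C)(CC#N)[C:3]1=[CH:7][C:8]1([F:5])[F:4]`

`[F:5][C:8][F:4].CC(C)(c1ccccc1)[C:3]#[CH:7]>>CC(C)(c1ccccc1)[C:3]1=[CH:7][C:8]1([F:5])[F:4]`

The two reactions drawn here belong to one class: read from left to right, each is an addition of a singlet carbene to an alkyne (a cyclopropene forms).

Same in the cyanomethyl member and the phenyl member: one partner is the carbene, a single carbon C8 carrying F4 and F5, and the other is a terminal alkyne with the triple bond C7-C3. C7 is the end carbon and holds the hydrogen. C3 is the inner alkyne carbon, bonded to a quaternary carbon that also carries two methyl groups. In both members C8 attaches to both alkyne carbons: C8-C7 forms and C8-C3 forms, two new bonds, and nothing breaks as drawn. C7-C3 is drawn triple on the left and double on the right. Each product holds a three-membered ring. Its ring atoms are C3, C7 and C8, with F4 and F5 both on C8, the hydrogen still on C7 and the quaternary carbon still on C3. What differs is the fourth substituent on that quaternary carbon: a cyanomethyl group, a methylene carrying a cyano group, in the cyanomethyl member, and a phenyl ring in the phenyl member. That group stands on no reacting atom and next to none: the quaternary carbon lies between it and C3.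

Both levels use one set of geometries, optimised at B3LYP-D3(BJ)/def2-SVP; at 1.0 kcal/mol or less a gap counts as too close to call; a barrier means, for both members, the height above the separated molecules; the numbers compared are electronic energies in the gas phase. At B3LYP-D3(BJ)/def2-SVP the calculation gives 4.4 kcal/mol for the cyanomethyl member and 5.7 kcal/mol for the phenyl member; between the two lies a gap of 1.3 kcal/mol, the cyanomethyl member being the lower. At B3LYP-D3(BJ)/def2-TZVP one finds a barrier of 7.5 kcal/mol for the cyanomethyl member and of 8.5 kcal/mol for the phenyl member; with 1.0 kcal/mol between the two, the barriers are too close to call. Set against B3LYP-D3(BJ)/def2-SVP, B3LYP-D3(BJ)/def2-TZVP moves the cyanomethyl member's barrier by +3.1 kcal/mol and the phenyl member's by +2.8 kcal/mol; with its sign, as the phenyl member's barrier less the cyanomethyl member's, the gap reads +1.3 kcal/mol and then +1.0 kcal/mol: a move of 0.3 kcal/mol. Taking the counted pairs of the class together, 79 pairs of 36 reactions, a single barrier moves by a median of 2.9 kcal/mol, the gap of a pair by a median of 0.3 kcal/mol, signs left aside; eight of ten gaps stay within 0.7 kcal/mol; counted over the 33 pairs whose gap is called at B3LYP-D3(BJ)/def2-SVP: the same order at B3LYP-D3(BJ)/def2-TZVP in 17, the other order in none, too close to call in 16; this pair is among those counted. Should a further pair of this class come up, take the gap at B3LYP-D3(BJ)/def2-SVP as the estimate of the gap at B3LYP-D3(BJ)/def2-TZVP, usually to within 0.7 kcal/mol; a barrier by itself moves by 2.9 kcal/mol in the median, at least twice as far as a gap (0.3 kcal/mol); what is counted is what the change of level does to a pair's gap, not the error of either level. With 0.3 kcal/mol, the move of this pair's gap lies within the allowance of 0.7 kcal/mol; the cyanomethyl member has the lower barrier at B3LYP-D3(BJ)/def2-SVP; at B3LYP-D3(BJ)/def2-TZVP the two are too close to call.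

How often such an estimate holds was counted on some computed cases of the class; for further cases it may hold less often.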